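On seeing `n1[c:2]([Cl:9])c(C#Cc2nc(sc2)C)ccc1.c1c[n-:4]cc1>>c1(nc(cs1)C#Cc1[c:2](nccc1)-[n:4]1cccc1)C.[Cl-:9]` the forecaster thought of the carbon next to the pyridine nitrogen as the site that N4 would attack and Cl9 would leave. In kind, the step is an attack of an anion at an aromatic carbon that bears a halogen.

Reading the drawing myself: the substrate has a six-membered pyridine ring, with C2 bonded to Cl9 and to the ring nitrogen. The other ring carbon beside C2 carries a carbon-carbon triple bond, and that triple bond runs to a five-membered ring holding sulfur and nitrogen, which bears a methyl group. The pyrrolide is a five-membered ring with the formal negative charge on N4. Two bonds change: C2-N4 forms and C2-Cl9 breaks.

The forecaster reasoned that the ring nitrogen would activate C2 by taking up negative charge as the nucleophile adds. It reasoned that the alkynyl group should help further by withdrawing electrons and delocalising charge towards the thiazole ring. The forecaster thought pyrrolide would be a weak and soft nucleophile with its charge spread over its ring. It expected the two partners to be fairly well bound by ion-dipole contacts, and that binding should be partly given up at the attack geometry. The forecaster concluded that the barrier should lie above that of a hard localised anion and below that of a neutral amine. At the saddle point, forming the new bond was expected to be the costly part, and chloride loss was expected to come easily. The forecaster pictured C2-N4 as substantially formed but longer than in the product, and C2-Cl9 should be stretched with the chlorine beginning to leave.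

Now the calculation. The source of structures and energies is OrbMol v2 (a neural network potential). Gas-phase electronic energy is meant, counted from the partners' complex.

This step has a barrier that comes to 22.7 kcal/mol. The blind guess of 15.0 kcal/mol for the barrier lay 7.7 kcal/mol too low. Overall the step shows a reaction energy of -24.1 kcal/mol from start to end of the path, with the products still together as one complex. The barrier starts from a single arrangement and conformer of the partners, and a lower one may exist.

Next, the two bonds. GFN2-xTB provided the Wiberg bond orders and the charges. The saddle point has a C2-N4 bond order of 0.31 at the saddle and a C2-Cl9 bond order of 0.93.

For the new bond, the optimised structures show a C2-N4 distance of 1.41 Å at the path's product end and C2-N4 at 2.14 Å in the transition state. The guess of 1.90 Å for C2-N4 lay 0.24 Å too short.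

On the chlorine side, the computation returns C2-Cl9 at 1.75 Å at the path's reactant end and C2-Cl9 at 1.76 Å at the saddle point. The forecast of 1.98 Å for C2-Cl9 was 0.22 Å too long. The potential stands in for ωB97M-V in def2-TZVPD. One shift fitted to DFT on similar steps lowered the energy of the saddle point by three tenths of a kcal/mol.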